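`c1(OC)cc(c([c:5]c1OC)OC[CH:8]=[CH2:1])C(=O)/C=C/c1ccc(cc1)CN1CCCC1`

The bonds at issue are C1-C5 and C1-C8, in the step `c1(OC)cc(c([c:5]c1OC)OC[CH:8]=[CH2:1])C(=O)/C=C/c1ccc(cc1)CN1CCCC1>>c1(cc(c(OC)[c:5]2c1OC[CH:8][CH2:1]2)OC)C(/C=C/c1ccc(CN2CCCC2)cc1)=O`. C1-C5 forms, between the ring carbon C5, which bears no hydrogen, and the terminal methylene carbon C1 of the allyl group. C1-C8 drops to a single bond. Nothing is drawn as broken. This is a six-membered ring closure by an aryl radical on an allyl group.

Which groups flank the reacting atoms? The ring neighbours of C5 are the carbon that bears the ether oxygen of the allyl group and the carbon that bears a methoxy group. In the reactant, C1 carries two hydrogens and has C8 as its one heavy neighbour; C8 carries one hydrogen and the methylene group joined to the oxygen. The side chain with the ketone stands on the aromatic ring and has no bond to C1, C5 or C8. In the product, the unpaired electron stands on C8, drawn with one hydrogen and bonded to C1 and that methylene group.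

How close are C1 and C5 at the saddle, and how long is C1-C8 there? The transition state has a C1-C5 length of 2.27 Å at the saddle point and a C1-C8 distance of 1.35 Å in the transition structure. The reactant shows C1-C8 measuring 1.32 Å at the start of the path. Beside these stand a C1-C5 distance of 1.51 Å at the path's product end and a C1-C8 distance of 1.48 Å at the product end.

How large is the barrier, and where does the step come out in energy? For the energies, gas-phase electronic energy is meant, measured from the starting minimum. The neural network potential OrbMol v2 gave the energies and structures. The calculation yields a barrier of 7.6 kcal/mol. For the step as drawn, the computed figure is a -37.3 kcal/mol reaction energy from one end of the path to the other. The path began from one initial conformer. The potential approximates ωB97M-V in def2-TZVPD.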